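`CC(C)[C@H:3]1[CH:4]=[CH:6][CH2:5][CH:9]=[CH:8]1`

The isopropyl group sits on C3, and C3 also carries H3. The ring neighbours of C3 are C4 and C8. C4 is doubly bonded to C6, and C8 is doubly bonded to C9. C5 is a methylene carbon that carries H5 and a second hydrogen, and its ring neighbours are C6 and C9. The six-membered ring therefore joins C3 and C5 through C4 and C6 on one side and through C8 and C9 on the other. Each of these four alkene carbons carries one hydrogen and no other substituent.

The reaction as drawn is `CC(C)[C@H:3]1[CH:4]=[CH:6][CH2:5][CH:9]=[CH:8]1>>CC(C)[c:3]1[cH:4][cH:6][cH:5][cH:9][cH:8]1.[H][H]`. The step drawn here, read from left to right, is a loss of dihydrogen from a cyclohexa-1,4-diene to an arene.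

Read from the drawing, H3 leaves C3 and H5 leaves C5, and these two hydrogens become bonded to each other in dihydrogen. So H3-C3 and C5-H5 break and H3-H5 forms, all in the same step. The product ring carries the isopropyl group on C3 and one hydrogen on each of C4, C5, C6, C8 and C9. Dihydrogen is the second product.

From here on, energies are given in electronic energy at B3LYP-D3(BJ)/def2-SVP in the gas phase, unless something else is named, and a barrier is counted from the minimum at the reactant end of the path, and bond orders are Wiberg bond orders in the IAO basis.

Do H3-C3 and C5-H5 change together or one after the other? Along the path H3-C3 and C5-H5 change together. H3-C3 is half changed at 35% of the stretch of the path in which the bonds change, and C5-H5 is half changed at 36% of that stretch. The path has a single stage.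

Where on the path does the transition state lie? The transition state comes at 35% of the stretch of the path in which the bonds change. At that point the atoms to look at are H5, H3, C3 and C5: 35% into the stretch of the path in which the bonds change, the electronic energy at B3LYP-D3(BJ)/def2-SVP in the gas phase stands at 45.3 kcal/mol above the minimum at the reactant end of the path; H3-H5 is 1.04 Å long (bond order 0.41), H3-C3 is 1.51 Å long (0.46), C5-H5 is 1.48 Å long (0.47).

How high does this saddle point stand? The calculation gives the step a barrier in electronic energy above the minimum at the reactant end of the path at B3LYP-D3(BJ)/def2-SVP in the gas phase that comes to 45.3 kcal/mol. Next to it stands a barrier in electronic energy above the minimum at the reactant end of the path at ωB97M-V/def2-TZVP//B3LYP-D3(BJ)/def2-SVP in the gas phase that comes to 48.5 kcal/mol.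

Is H3-C3 or C5-H5 further along at the transition state? H3-C3 and C5-H5 are about equally far along at the transition state. Judged by how far the bond changes have come, the transition state is central.

Past the saddle point, how long is H3-H5, and what bond orders remain on H3-C3 and C5-H5? 73% into the stretch of the path in which the bonds change, the electronic energy at B3LYP-D3(BJ)/def2-SVP in the gas phase stands at 31.0 kcal/mol above the minimum at the reactant end of the path; H3-H5 is 0.78 Å long (bond order 0.85), H3-C3 is 1.90 Å long (0.10), C5-H5 is 1.88 Å long (0.10). At 73% of that stretch the path is not yet at its end: the energy there lies 35.3 kcal/mol above the minimum at the product end of the path. The step has a -4.3 kcal/mol reaction energy in electronic energy between the minima at the two ends of the path at B3LYP-D3(BJ)/def2-SVP in the gas phase.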